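A: On the left of `C[C:2](C)=[N:8][CH:7](C)[C:1](N)=O>>C[C:2](C)=[N+:8]([C:1](N)=O)[CH-:7]C`, C7 carries a methyl group, a hydrogen and the carboxamide carbon C1, and it is bonded to the nitrogen N8. N8 is doubly bonded to C2, which bears two methyl groups.

B: And what sits on C1?

A: C1 carries a doubly bonded oxygen and an amide nitrogen, and it keeps both on the right-hand side.

B: What else differs on the right?

A: C1 now sits on N8, and C7 has only its methyl group and its hydrogen left. N8 bears a positive formal charge and C7 a negative one. N8 stays drawn with its double bond to C2, and C2 keeps its two methyl groups. Neither side shows a ring, and the net charge is zero on both.

B: So which bonds are made and cut?

A: C1-N8 forms and C7-C1 breaks. The carboxamide group migrates from C7 to N8.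

B: What would one expect from these structures alone?

A: The forecaster reasoned that the negative charge on C7 would be essentially unstabilised. It argued that this separation of charge would make the step strongly uphill. It concluded that the transition state would be late.

B: And the sequence of the two bonds?

A: The forecaster pictured the lone pair of N8 adding to C1 first, in a bridged arrangement with C1 bound to both C7 and N8. It reasoned that C7-C1 would stretch to breaking only after that. It expected the path to fall into two stages, an addition phase and then a cleavage phase.

B: And the height of the barrier?

A: The forecaster reasoned that the amide nitrogen lone pair would donate into the carbonyl and keep C1 electron-rich. It thought that this would make the attack by N8 harder.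

B: Then let us walk the path. On what terms?

A: What follows is electronic energy at B3LYP-D3(BJ)/def2-SVP in the gas phase wherever nothing else is named, with each barrier counted from the minimum at the reactant end of the path. Next, by bond order is meant the Wiberg bond order in the IAO basis, by charge the IAO charge.

B: What is there to look at on the way?

A: Watch C1-N8 and C7-C1, each with its length and its bond order. 51% into the stretch of the path in which the bonds change, the electronic energy at B3LYP-D3(BJ)/def2-SVP in the gas phase stands at 58.4 kcal/mol above the minimum at the reactant end of the path; C1-N8 is 1.64 Å long (bond order 0.52), C7-C1 is 1.66 Å long (0.74).

B: Where does the transition state lie?

A: The transition state lies at 68% of the stretch of the path in which the bonds change. For that saddle point the calculation gives a barrier in electronic energy above the minimum at the reactant end of the path at B3LYP-D3(BJ)/def2-SVP in the gas phase that comes to 63.4 kcal/mol. The same saddle point carries a barrier in electronic energy above the minimum at the reactant end of the path at ωB97M-V/def2-TZVP//B3LYP-D3(BJ)/def2-SVP in the gas phase that comes to 69.1 kcal/mol.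

B: And the blind figure?

A: For the height, the blind forecast of 50.0 kcal/mol for the barrier in electronic energy above the minimum at the reactant end of the path at B3LYP-D3(BJ)/def2-SVP in the gas phase was 13.4 kcal/mol too low.

B: And the position of the saddle point?

A: The blind forecast that the transition state would be late holds: judged by how far the bond changes have come, the transition state is late.

B: Do the two bonds change together or one after the other?

A: Compare them along the stretch. C1-N8 is half changed at 46% of the stretch of the path in which the bonds change. C7-C1 is half changed at 67% of that stretch. At the saddle point itself, at the transition state, C1-N8 is further along than C7-C1. On the sequence, the blind forecast that C1-N8 would change before C7-C1 along the path holds: along the path C1-N8 changes before C7-C1.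

B: And the overall form of the path?

A: The forecast that the path would run in two stages does not hold: the path has a single stage.

B: What do the two bonds show past the saddle point?

A: C1-N8 and C7-C1 are the ones to read again. 76% into the stretch of the path in which the bonds change, the electronic energy at B3LYP-D3(BJ)/def2-SVP in the gas phase stands at 62.3 kcal/mol above the minimum at the reactant end of the path; C1-N8 is 1.50 Å long (bond order 0.80), C7-C1 is 2.00 Å long (0.32). At 76% of that stretch the path is not yet at its end: the energy there lies 20.8 kcal/mol above the minimum at the product end of the path. The step has a reaction energy of 41.5 kcal/mol in electronic energy between the minima at the two ends of the path at B3LYP-D3(BJ)/def2-SVP in the gas phase.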